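Notes to self, straight from the drawing: `CC[C:5]#[N+:3][CH2-:9].C[C@H](Br)[CH:4]=[O:2]>>CC[C:5]1=[N:3][CH2:9][O:2][C@H:4]1[C@H](C)Br`. On one side, C5 carries an ethyl group and is triply bonded to N3, which bears the formal plus charge. N3 also holds C9, a methylene end with the formal minus charge. On the other side, C4 is an aldehyde carbon, double bonded to O2 and holding one hydrogen. Its neighbour is a carbon with a bromine and a methyl group.

As drawn, from left to right, this step is a 1,3-dipolar cycloaddition of a nitrile ylide to a carbonyl group.

Partner A is `[CH2-:9][N+:3]#[C:5]CC`, which bears N3, C5 and C9, and partner B is `C[C@H](Br)[CH:4]=[O:2]`, which bears O2 and C4.

Two bonds form, C5-C4 and C9-O2, and the drawn product has a five-membered ring. No bond breaks in the drawing, C5-N3 drops to a double bond, and C4-O2 drops to a single bond. Open questions: which new bond has come further at the saddle point, and where does that point lie between the two ends? Which way do electrons run between the partners? What does bending each partner cost? How high is the barrier, and where does the step end?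

Geometry comes next. The optimised saddle point has C5-C4 at 2.12 Å and C9-O2 at 2.53 Å at the transition state, with a single imaginary frequency of 167i cm-1. The product end has C5-C4 at 1.53 Å at the product end of the path and C9-O2 at 1.43 Å.

For how far each bond has come, note the convention: charges are IAO charges and bond orders are Wiberg bond orders in the IAO basis, at B3LYP-D3(BJ)/def2-SVP. The saddle point carries a C5-C4 bond order of 0.37 at the transition state and a C9-O2 bond order of 0.14. Within the partners, it has a C4-O2 bond order of 1.61 and a C9-N3 bond order of 1.60. C5-C4 is further along than C9-O2 at the transition state: C5-C4 has made 30% of its change in bond order at the transition state, and C9-O2 has made 11% of its change in bond order. On average the two forming bonds stand at 20% of their change in bond order, and the transition state is early.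

Now the electrons. The gap from the HOMO of partner B to the LUMO of partner A at B3LYP-D3(BJ)/def2-SVP, 7.3 eV, is larger than the gap from the HOMO of partner A to the LUMO of partner B at B3LYP-D3(BJ)/def2-SVP, 3.7 eV. On the oxygen end, the path opens with a charge of -0.42 e on O2 at the reactant end of the path and reaches a charge of -0.50 e on O2 at the transition state. On the methylene end, it opens with a charge of -0.25 e on C9 at the reactant end of the path and reaches a charge of -0.16 e on C9 at the transition state.

Energies need their convention too: the level is ωB97M-V/def2-TZVP//B3LYP-D3(BJ)/def2-SVP in the gas phase and the energies are given in electronic energy, unless something else is named; a barrier is counted from the complex of the two partners. What does the bending cost? The electronic distortion energy of partner A at B3LYP-D3(BJ)/def2-SVP in the gas phase, 7.3 kcal/mol, is smaller than that of partner B, 9.8 kcal/mol. Against that cost stands an electronic interaction energy of -22.8 kcal/mol between the two distorted partners at the transition state at B3LYP-D3(BJ)/def2-SVP in the gas phase.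

How high is the climb? The calculation gives a barrier of 1.4 kcal/mol in electronic energy above the complex of the two partners at ωB97M-V/def2-TZVP//B3LYP-D3(BJ)/def2-SVP in the gas phase. And where does the step end? It closes with a reaction energy in electronic energy between the minima at the two ends of the path at ωB97M-V/def2-TZVP//B3LYP-D3(BJ)/def2-SVP in the gas phase that comes to -59.0 kcal/mol.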